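Bonds to make and break in `N#C/[CH:5]=[CH:3]\[CH2:6][O:2][CH:1]=[CH2:9]>>N#C[C@H:5]([CH2:9][CH:1]=[O:2])[CH:3]=[CH2:6]`: C9-C5 forms and O2-C6 breaks. The step drawn here, read from left to right, is a Claisen-type [3,3]-sigmatropic rearrangement of an allyl vinyl or allyl aryl ether, sulfide or amine. The left side is an open-chain ether, `[CH2:9]=[CH:1][O:2][CH2:6]/[CH:3]=[CH:5]\C#N`. Its oxygen O2 links a vinyl group, with C1 on the oxygen and C9 as the methylene end, to the methylene carbon C6. C6 is bonded to C3, and C3 is double-bonded to C5, which carries the cyano group; on that double bond, the cyano group and C6 are drawn cis. The right side is an open-chain aldehyde, `[CH2:6]=[CH:3][C@H:5](C#N)[CH2:9][CH:1]=[O:2]`. C1-O2 rises to a double bond, and C9-C1 drops to a single bond, with C9 as a methylene carbon between C1 and C5. C6-C3 rises to a double bond, and C3-C5 drops to a single bond, with C6 as the methylene end of a vinyl group on C5. C5 has four different partners, hydrogen, the cyano group, C3 and C9, and is drawn as a stereocentre. All energies are electronic energies in the gas phase; each reaction energy is taken between the reactant and the product, each at its lowest located minimum; one set of geometries, optimised at B3LYP-D3(BJ)/def2-SVP, serves both levels. This step's reaction energy reads -12.0 kcal/mol at M06-2X/def2-TZVP and -14.7 kcal/mol at ωB97M-V/def2-TZVP; the shift is -2.7 kcal/mol. In this class, with 2,197 steps counted, the same change of level shifts the reaction energy by -2.6 kcal/mol in the median, by -3.4 kcal/mol to -1.4 kcal/mol in eight of ten; this step is among those counted and lies inside that span. With a further step of this class in hand, the estimate of the reaction energy at ωB97M-V/def2-TZVP is the value at M06-2X/def2-TZVP less 2.6 kcal/mol, usually to within 1.2 kcal/mol (how far that span reaches from its median); what the margin covers is the shift's spread among the counted steps, not the error of either level. On this step: -12.0 kcal/mol less 2.6 kcal/mol gives -14.6 kcal/mol; the value computed at ωB97M-V/def2-TZVP is -14.7 kcal/mol, 0.1 kcal/mol away, inside the margin.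

How often such an estimate holds was counted on some computed cases of the class; for further cases it may hold less often.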